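`CC(=O)[C:2]#[N+:7][N-:6]C.CN(C)[C:8]#[N:5]`

The ring in which the bonds change has five atoms, C2, N7, N6, C8 and N5, and they come from the two molecules of `CC(=O)[C:2]#[N+:7][N-:6]C.CN(C)[C:8]#[N:5]>>CC(=O)[c:2]1[n:7][n:6](C)[c:8](N(C)C)[n:5]1`. Three of them belong to one molecule, an open chain in which C2 is triply bonded to N7 and N7 is singly bonded to N6. N7 carries a formal positive charge and N6 a formal negative charge. The two ends of this chain bear different groups: an acetyl group stands on C2 and a methyl group on N6. The remaining two ring atoms are the cyano group of the other molecule, with C8 triply bonded to N5 and a dimethylamino group on C8. Two bonds form: C2-N5 joins the acetyl-bearing carbon to the cyano nitrogen, and N6-C8 joins the methyl-bearing nitrogen to the cyano carbon. The drawing shows no bond breaking. The product is a ring of five atoms closed by these two new bonds, with no formal charge on N7 or N6, and C2-N7 and N5-C8 are drawn in it as double bonds. The numbers of 55 reactions of our own computing, each, as drawn, a 1,3-dipolar cycloaddition of a nitrile imine to a nitrile, stand together on a card (a summary in numbers, counted over reactions of one class) of this reaction's class; these reactions all pair a nitrile imine with a nitrile whose cyano group stands on a saturated carbon or an aromatic ring, a cyanoformate ester, a carbamoyl cyanide, a sulfonyl cyanide, or an N,N-disubstituted cyanamide. Electronic energies throughout, at ωB97M-V/def2-TZVP//B3LYP-D3(BJ)/def2-SVP in the gas phase; barriers are measured from the separated molecules. The card's barriers have a median of 5.7 kcal/mol; eight of ten lie between 2.1 kcal/mol and 8.5 kcal/mol. For a member left out, the estimate by the others' median lies 2.3 kcal/mol from its calculated barrier on the mean; it comes within two kcal/mol for 47% of the members. For this reaction the estimate, the median of the other members, is 5.8 kcal/mol. The barrier that the calculation finds for this reaction is 3.3 kcal/mol. This reaction's barrier falls inside the span of eight of ten of the card's barriers. The estimate missed by 2.5 kcal/mol, too high; that is about as large as the card's mean error of 2.3 kcal/mol. At the saddle point, for C2-N5 eight of ten of the card's reactions have 1.96 Å to 2.38 Å, the card estimates 2.11 Å, and the calculation gives 1.99 Å; for N6-C8 eight of ten of the card's reactions have 2.14 Å to 2.70 Å, the card estimates 2.34 Å, and the calculation gives 2.71 Å. N6-C8 is the longer of the two forming bonds in the card's estimate and in the calculation alike.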